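Start with the groups at the reacting atoms, as drawn: `O=[C:3]1[CH2:5][CH2:4][C@@H:9]1OC(F)(F)F>>O=[C:3]=[CH2:5].FC(F)(F)O[CH:9]=[CH2:4]`. As drawn, from left to right, this step is a [2+2] cycloreversion of a cyclobutanone to a ketene and an alkene. The reactant, `O=[C:3]1[CH2:5][CH2:4][C@@H:9]1OC(F)(F)F`, is a four-membered carbon ring. C3 is the ketone carbon, doubly bonded to its oxygen. C9, bonded to C3, carries one hydrogen and a trifluoromethoxy group, attached through the ether oxygen, whose far carbon holds three fluorines. C9 is also the one stereocentre in the drawing. C5 and C4 are methylene carbons, with C5 bonded to C3 and C4 bonded to C9. Two bonds break: C5-C4 and C9-C3. The ring atoms end up in two molecules. C3 and C5 make up the ketene `[CH2:5]=[C:3]=O`, in which C5-C3 rises to a double bond, and C3 has two double bonds, one to oxygen and one to C5. C4 and C9 make up the alkene `[CH2:4]=[CH:9]OC(F)(F)F`, in which C4-C9 rises to a double bond. There C4 is a methylene end, and C9 bears one hydrogen and the ether oxygen, with no stereocentre drawn. One level serves throughout, B3LYP-D3(BJ)/def2-SVP, and the energies are electronic; the zero of every barrier is the reactant at its lowest located minimum; every structure stays as optimised in the gas phase; a solvent model changes the energy alone. This step's barrier stands at 51.5 kcal/mol in a conductor-like polarizable continuum model of acetonitrile and at 52.9 kcal/mol in the SMD (solvation model based on density) continuum model of acetonitrile; the shift with the change of model is +1.4 kcal/mol. Taking the 53 counted steps of the class together, a median shift of +1.1 kcal/mol is found, and a span of +0.8 kcal/mol to +1.4 kcal/mol for eight of ten; this step, itself counted, lies at the upper edge of that span. If a further step of this class is in question, add 1.1 kcal/mol to its barrier in the conductor-like model of acetonitrile to estimate the one in the SMD model of acetonitrile, the margin being 0.3 kcal/mol, the farthest that the span runs from its median; no error of a continuum model is in that margin, only the spread of the shift. Worked through for this step, 51.5 kcal/mol plus 1.1 kcal/mol equals 52.6 kcal/mol, and the calculation in the SMD model of acetonitrile has 52.9 kcal/mol, a distance of 0.3 kcal/mol, inside the margin; the barrier in the conductor-like model of acetonitrile, left as it is, lies 1.4 kcal/mol from the value computed in the SMD model of acetonitrile.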